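`[F:8][C:3][F:7].N#Cc1cccc([C:2]#[C:4]c2ccccc2)c1`

Question: which bonds does the step drawn here make and lose, and between which labelled atoms?

C3 carries two fluorine atoms, F7 and F8, and no hydrogen. C2 carries a phenyl ring with a cyano group meta to the alkyne link, and C4 carries an unsubstituted phenyl ring. The reaction as drawn is `[F:8][C:3][F:7].N#Cc1cccc([C:2]#[C:4]c2ccccc2)c1>>N#Cc1cccc([C:2]2=[C:4](c3ccccc3)[C@@:3]2([F:8])[F:7])c1`. The step drawn here, read from left to right, is an addition of a singlet carbene to an alkyne (a cyclopropene forms).

The left side holds two molecules. One is the three-atom unit around C3, drawn neutral, with C3 bound to two atoms only. The other is a diaryl alkyne in which C2 and C4 are joined by a triple bond; its cyano group holds the second triple bond of that molecule, and the reacting one is C2-C4. The right side holds one molecule, and that molecule has a three-membered ring. Two bonds form, C3-C2 and C3-C4, and both end on the one carbon C3, which is bound to four atoms on the product side. No bond breaks in the drawing. C2-C4 is drawn triple on the reactant side and double on the product side. C2 and C4 differ in their aryl groups, so the two new bonds join C3 to two differently substituted carbons: one next to the cyano-bearing ring, the other next to the plain phenyl ring.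

Energies, geometries and harmonic frequencies alike come from B3LYP-D3(BJ)/def2-SVP, gas phase; the two reaction energies told here are taken between the separate, relaxed molecules of the two sides, as the product side's energy less the reactant side's; in this class two molecules become one; each species counts as an ideal gas at 1 atm, 298.15 K. This step has an electronic reaction energy of -57.2 kcal/mol; in free energy it stands at -41.5 kcal/mol: a correction of +15.7 kcal/mol. The entropy term alone comes to +13.0 kcal/mol: the product is one molecule where two moved and turned freely, and that motion is now vibration; the rest of the correction, +2.7 kcal/mol, is zero-point energy and thermal enthalpy. Taking every class together, over 22,021 computed steps in which two molecules become one, none larger than 28 non-hydrogen atoms, the median of the corrections is +18.1 kcal/mol and four in five fall between +16.1 kcal/mol and +19.7 kcal/mol; without a class to go by, the estimate is the electronic reaction energy plus 18.1 kcal/mol, give or take 2.0 kcal/mol. That margin comes from the classes counted, most of them cycloadditions, and does not hold for every class: many steps that join two molecules add only about 15 kcal/mol. Within the class, over 239 counted steps, the correction has its median at +16.0 kcal/mol; +15.2 kcal/mol to +16.9 kcal/mol holds four of five; the step told here stands inside that range. On a further step of the class the estimate of the reaction energy in free energy is its electronic reaction energy plus 16.0 kcal/mol, give or take 0.9 kcal/mol, that range's farthest reach from its median; it is the correction's spread that the margin measures: how accurate the reaction energy is at this level is another matter. For this step the count of molecules alone leads to -39.1 kcal/mol, the calculation to -41.5 kcal/mol: a gap of 2.4 kcal/mol, outside the count's margin of 2.0 kcal/mol. With the class known, -57.2 kcal/mol plus 16.0 kcal/mol comes to -41.2 kcal/mol, which leaves 0.3 kcal/mol to the computed -41.5 kcal/mol, inside the class's margin of 0.9 kcal/mol; the nearer estimate is the class's.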